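Read from its structures, the step `C[C:1](=[O:7])[C:9](c1ccccn1)=[C:6]=[O:10].CO[C:4]#[CH:2]>>CO[c:4]1[o:7][c:1](C)[c:9](-c2ccccn2)[c:6](=[O:10])[cH:2]1` carries a methyl group on C1, and the same carbon holds O7 by a double bond. C1 with its methyl group and O7 makes up an acetyl group, and this group stands on C9. C9 also bears a pyridine ring, joined through the ring carbon next to the ring nitrogen, and its remaining bond is the double bond to C6. C6 has no further group: its two double bonds go to C9 and O10. In the other molecule a methoxy group stands on C4 through its oxygen, and C4 is triply bonded to C2, which carries a single hydrogen.

The step drawn here, read from left to right, is a [4+2] cycloaddition of an alpha-oxoketene with an alkyne to a 4H-pyran-4-one.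

The reacting atoms of the alpha-oxoketene make up a chain of four, O7, C1, C9 and C6, and those of the alkyne are C4 and C2. Two bonds form, both between the two molecules. In O7-C4 the acetyl oxygen closes onto the carbon with the methoxy group, and in C6-C2 the ketene carbon closes onto the carbon with the hydrogen. No bond breaks outright in the drawn change; the others change their order. O7-C1 drops to a single bond, and C1-C9 rises to a double bond. C9-C6 drops to a single bond, and C4-C2 drops to a double bond. The pyridine ring, the methyl group and the methoxy group take part in none of these changes.

The product is a six-membered ring with one ring oxygen and one carbonyl group. Going round this ring, O7 links C1 and C4, C4 is joined to C2, C2 to C6, C6 to C9, and C9 back to C1. Each group stays on its carbon: the methoxy group on C4, the hydrogen on C2, the methyl group on C1 and the pyridine ring on C9, while O10 is the carbonyl oxygen on C6.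

How far a bond has come means the share that it has made of its change in Wiberg bond order between the path's two ends; energies are electronic, at B3LYP-D3(BJ)/def2-SVP, in the gas phase, counted from the complex of the two partners. This step's barrier is 12.1 kcal/mol and its reaction energy -69.4 kcal/mol. The saddle point has O7-C4 at 2.63 Å (bond order 0.02) and C6-C2 at 2.12 Å (bond order 0.30). The 102 steps of its class, computed alike, have a median of 24% for how far the two forming bonds have come at the saddle point, and eight of ten lie between 15% and 27%; here it is 14% on the mean: this step lies at the lower edge of that span, within a point of its end. Cut in two at their median reaction energy, -58.8 kcal/mol, these steps part so: the more downhill half has its saddle points at a median of 21%, the other half at 26%: in this class the bonds have come less far at the saddle points of the more downhill steps; this step is of the more downhill half. Its class beside two others computed alike, in the order of their median reaction energies; each gives that median and the median of how far the bonds have come at the saddle points: this step's class, 102 steps: -58.8 kcal/mol, 24%; an electrocyclic ring opening of a cyclobutene, 210 steps: -9.5 kcal/mol, 45%; a cheletropic loss of carbon monoxide from a cyclic ketone to a diene, 382 steps: +28.9 kcal/mol, 58%. Of every 100 steps of this step's class 0 have the bond in O7-C4's place further along at the saddle point, 81 the one in C6-C2's place, and in 19 the two are level or no call can be made; in this step C6-C2 is the further along. Eight of ten or more of the steps of this step's class keep within 9 points of its median; allow for as much on a next step of the class; less far the more downhill that next step is.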